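Here is the reaction as drawn, and I want you to read it outward from the reacting atoms: `CN(C)c1c(c(c(n[c:3]1[O-:4])C)CC)Cc1ccccc1.C=C[CH2:7][Br:5]>>c1ccccc1Cc1c(N(C)C)[c:3]([O:4][CH2:7]C=C)nc(C)c1CC.[Br-:5]`. What sits on them? O4 carries the negative charge and is bonded to C3, a ring carbon. C3 has the ring nitrogen on one side and, on the other, a ring carbon bearing a dimethylamino group. C7 is a methylene carbon with Br5 on it and a vinyl group next to it. What has to change? O4-C7 forms and C7-Br5 breaks, and in the product Br5 stands alone as bromide.

As drawn, the step is a halide displacement at carbon by an aryloxide.

Now put your questions to the transition state. How close are O4 and C7 there, how much of the bond to bromine is left, and how do the three atoms line up? Take the bond that must break: the calculation yields C7-Br5 of length 1.99 Å at the path's reactant end. The saddle point shows lengths of 2.10 Å for O4-C7 and 2.43 Å for C7-Br5 in the transition structure. On the other side you find an O4-C7 length of 1.44 Å at the product end. And the line through C7? The optimised structure has an angle O4-C7-Br5 of 167° in the transition state.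

Lengths alone give you only part of the picture, so let me define a term: charges and Wiberg bond orders were taken from GFN2-xTB. The saddle point has O4-C7 with a bond order of 0.28 in the transition structure and C7-Br5 with a bond order of 0.48. What about the bond that joins O4 to the ring? Here you get C3-O4 with a bond order of 1.37. Which partner supplies the electrons? The substrate has given up charge at the saddle point, and the allyl bromide has taken up charge at the transition state.

How high is this step? For the height, note that the zero is the complex of both partners, with gas-phase free energy (low modes treated after Grimme, at 298 K and 1 atm), if nothing else is said. Behind coordinates and energies stands a neural network potential named OrbMol v2. This step has a barrier of 12.1 kcal/mol. The path began from one initial conformer. The potential was trained to match ωB97M-V with def2-TZVPD.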